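Question: what does the barrier of this allyl shift amount to, and from which zero and with which method is it quoted?

The reactant `CC[c:1]1[cH:12][cH:9][c:3]([O:4][CH2:6][CH:7]=[CH2:8])[cH:11][cH:5]1` is a benzene ring that carries an allyloxy group on C3 and an ethyl group on C1, across the ring from the oxygen. C9 is the ring carbon next to C3 and bears a hydrogen. The allyl chain runs from O4 through C6 and C7 to the terminal methylene C8. In the product `CC[C:1]1=[CH:12][C@H:9]([CH2:8][CH:7]=[CH2:6])[C:3](=[O:4])[CH:11]=[CH:5]1` the C9-C8 bond forms and the O4-C6 bond breaks. C3-O4 rises to a double bond, C6-C7 rises to a double bond, and C7-C8 drops to a single bond. C9 ends with four single bonds, and the ring keeps two double bonds beside the carbonyl group. The transition state has the chair shape.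

The forecaster reasoned that the ring must give up its special stabilisation on the way to the dienone, and it reasoned that this should put the barrier above that of the aliphatic version. The forecaster thought that the cyclic six-electron shift would keep the cost below what plain bond cleavage would demand. The forecaster judged the ethyl group to be remote from C9, so it expected hardly any effect from it. For the reaction energy, the forecaster argued that the new carbonyl group and the new carbon-carbon single bond should offset the loss in the ring, and it expected the dienone to lie slightly above the ether.

A convention comes before any energy: unless something else is named, an energy here is an electronic energy at ωB97M-V/def2-TZVP on geometries from B3LYP-D3(BJ)/def2-SVP in the gas phase, and a barrier is counted from the reactant at its lowest located minimum. With that convention the saddle point stands for a barrier of 40.1 kcal/mol in electronic energy above the reactant at its lowest located minimum at ωB97M-V/def2-TZVP//B3LYP-D3(BJ)/def2-SVP in the gas phase. On the height of the climb, the blind forecast of 32.0 kcal/mol for the barrier in electronic energy above the reactant at its lowest located minimum at ωB97M-V/def2-TZVP//B3LYP-D3(BJ)/def2-SVP in the gas phase was 8.1 kcal/mol too low. The two sides of the step are separated by a reaction energy in electronic energy between the separate, relaxed molecules of the two sides at ωB97M-V/def2-TZVP//B3LYP-D3(BJ)/def2-SVP in the gas phase that comes to 8.4 kcal/mol. The blind forecast of 2.0 kcal/mol for the reaction energy in electronic energy between the separate, relaxed molecules of the two sides at ωB97M-V/def2-TZVP//B3LYP-D3(BJ)/def2-SVP in the gas phase was 6.4 kcal/mol too low.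

Now the starting point of the count. Following the path back from the saddle point leads to a minimum of its own, and counting from it yields a barrier of 39.5 kcal/mol in electronic energy above the minimum at the reactant end of the path at ωB97M-V/def2-TZVP//B3LYP-D3(BJ)/def2-SVP in the gas phase.

Next the method, on unchanged geometries: keeping the structures of the saddle point and of the minima on both sides as B3LYP-D3(BJ)/def2-SVP gave them, the barrier in electronic energy above the reactant at its lowest located minimum in the gas phase is 34.3 kcal/mol at B3LYP-D3(BJ)/def2-SVP, 41.5 kcal/mol at M06-2X/def2-TZVP, 40.2 kcal/mol at ωB97X-D/def2-TZVP and 40.1 kcal/mol at ωB97M-V/def2-TZVP. For one of the functionals, set against B3LYP-D3(BJ)/def2-SVP, M06-2X/def2-TZVP//B3LYP-D3(BJ)/def2-SVP raises the barrier, counted from the reactant at its lowest located minimum, by 7.1 kcal/mol, both in electronic energy in the gas phase. For another, set against B3LYP-D3(BJ)/def2-SVP, ωB97X-D/def2-TZVP//B3LYP-D3(BJ)/def2-SVP raises the barrier, counted from the reactant at its lowest located minimum, by 5.9 kcal/mol, both in electronic energy in the gas phase.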